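Note to self, drawing first: `C=[CH:7][CH2:9][C:3](=[O:6])[N:8](C)C>>[O:6]=[C:3]=[CH2:9].C=[CH:7][N:8](C)C`, with O6 and the dimethylamino nitrogen N8 on the carbonyl carbon C3, the methylene C9 next to C3, and a vinyl group, through its inner carbon C7, on C9. A carbon-nitrogen bond forms, a carbon-carbon bond breaks, a carbon-nitrogen bond breaks and a carbon-carbon single bond becomes a double bond: this step and the other members of its class, steps that start from one molecule, taken from two public data sets and computed anew, share this pattern of bonds. Membership goes by the changing bonds and by which of them share an atom, not by what else the molecule bears; the largest member has 10 non-hydrogen atoms.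

The reactant `C=[CH:7][CH2:9][C:3](=[O:6])[N:8](C)C` is a tertiary amide, an open chain with a terminal alkene. Going along that chain: N8 bears two methyl groups besides C3, C9 carries two hydrogens, and C7 carries one hydrogen plus its double bond to the terminal methylene carbon. Two links are cut: N8-C3 breaks, which takes the dimethylamino nitrogen off the carbonyl carbon, and C9-C7 breaks, which separates the methylene from the vinyl group. One new single bond joins the fragments differently: N8-C7 forms, between the nitrogen and the vinyl carbon. C9-C3 rises to a double bond. The four atoms C3, C9, C7 and N8 make up the ring of reacting atoms at the saddle point, and O6 lies outside that ring. One molecule gives two here. One product, `[CH2:9]=[C:3]=[O:6]`, is a ketene: C3 now bears C9 and O6, each by a double bond. The other, `C=[CH:7][N:8](C)C`, is an enamine: the vinyl carbon C7 now bears N8 where it bore C9.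

The two barriers are taken from the minimum at the reactant end of the path; one level serves throughout, B3LYP-D3(BJ)/def2-SVP, for geometries and harmonic frequencies too; free energies are for an ideal gas at 1 atm, 298.15 K; in this class one molecule passes through the saddle point. From electronic to Gibbs free energy a barrier adds three changes: zero-point energy, thermal enthalpy, and entropy times minus the temperature. -1.3 kcal/mol: that is the correction of this step, whose barrier is 86.6 kcal/mol in electronic energy and 85.3 kcal/mol in free energy. Over 387 counted steps of the class: a median correction of -1.9 kcal/mol, -3.4 kcal/mol to -0.8 kcal/mol for four in five; this step's correction lies inside that range. On a further step of the class take 1.9 kcal/mol off the electronic barrier and keep a margin of 1.5 kcal/mol: that held in at least four of five counted steps. Here: 84.7 kcal/mol with the median correction, 85.3 kcal/mol by the calculation: 0.6 kcal/mol apart, inside the margin.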